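`C=[C:4](/[C:9](C)=[CH:1]\O)[CH:8](C)[CH3:6]`

The question: which bonds are made and broken, C1-H6 on one side and C6-H6 and C8-C4 on the other, in `C=[C:4](/[C:9](C)=[CH:1]\O)[CH:8](C)[CH3:6]>>C[CH:8]=[CH2:6].C=[C:4]=[C:9](C)[CH2:1]O`, and what does the barrier of this step say about a next step of its class? In this step, as in every member of its class, a carbon-hydrogen bond forms, a carbon-carbon bond breaks, a carbon-hydrogen bond breaks, two carbon-carbon single bonds become double bonds and a carbon-carbon double bond becomes a single bond; the members are steps that start from one molecule, all from two public data sets and recomputed here. Membership goes by the changing bonds and by which of them share an atom, not by what else the molecule bears; the largest member has 10 non-hydrogen atoms. The reactant is one open-chain molecule, a conjugated diene whose chain runs from a methylene group on C4 through C9 to C1. C1 carries a hydroxyl group and one hydrogen, and the C9-C1 double bond is that of an enol. C9 bears a methyl group. C4 bears an isopropyl group through C8, and C8 holds one hydrogen, a methyl group and C6, the second methyl carbon of that isopropyl group, with H6 among the three hydrogens of C6. C6-H6 breaks, C1-H6 forms and C8-C4 breaks. At the saddle point the reacting atoms C1, C9, C4, C8, C6 and H6 form a ring of six atoms. Two molecules leave the step. One is propene, with C8-C6 as its new double bond and C6 now a methylene end. The other is an allene: C4-C9 rises to a double bond, C4 bears double bonds on both sides, C9-C1 drops to a single bond, and C1 bears two hydrogens and the hydroxyl group. Counted from the minimum at the reactant end of the path: electronic energies, gas phase, geometries from B3LYP-D3(BJ)/def2-SVP throughout. This step's barrier reads 72.0 kcal/mol at M06-2X/def2-TZVP and 73.4 kcal/mol at ωB97M-V/def2-TZVP, a move by +1.4 kcal/mol. Over 50 steps of the class, computed alike, that change has a median of +1.3 kcal/mol; its middle eight tenths run from -0.1 kcal/mol to +2.0 kcal/mol: this step lies inside that span. The class moves by +1.3 kcal/mol in the median, by less than its allowance; on a single step the median may help or not; the barrier at ωB97M-V/def2-TZVP of a next step computed alike is estimated by its barrier at M06-2X/def2-TZVP with the class's median added, give or take 1.4 kcal/mol: it held in eight of ten or more of these steps. This step's own barriers, 72.0 kcal/mol at M06-2X/def2-TZVP and 73.4 kcal/mol at ωB97M-V/def2-TZVP, differ by 1.4 kcal/mol; once the median is added the distance is 0.1 kcal/mol (the sum: 73.3 kcal/mol): within the allowance. This step is itself among the 50 steps counted.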